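What changes, bond by bond, in `O=[S:3]1(=O)[CH2:8][CH:9]=[CH:6][C@@H:4]1OC(F)(F)F>>O=[S:3]=O.FC(F)(F)O/[CH:4]=[CH:6]\[CH:9]=[CH2:8]`, and how high is its barrier?

Begin with the groups on sulfur and on its two neighbours in `O=[S:3]1(=O)[CH2:8][CH:9]=[CH:6][C@@H:4]1OC(F)(F)F`. S3 carries two doubly bonded oxygens and is singly bonded to two carbons, C8 and C4. C8 is a methylene carbon with two hydrogens. C4 carries one hydrogen and an oxygen that in turn bears a trifluoromethyl group, and C4 is a stereocentre as drawn. Next along stand C9 and C6, each with one hydrogen and joined to each other by a carbon-carbon double bond; C9 is bonded to C8, and C6 is bonded to C4. S3, C8, C9, C6 and C4 make up a five-membered ring.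

The step drawn here, read from left to right, is a cheletropic loss of sulfur dioxide from a 3-sulfolene to a diene.

Now the bonds. Two bonds break, C8-S3 and C4-S3, and both of them are bonds to the same sulfur. S3 leaves with its two oxygens as `O=S=O`. The carbon chain changes as well: C8-C9 rises to a double bond, C6-C4 rises to a double bond, and C9-C6 drops to a single bond. The bond from C4 to its oxygen stays in place, and the trifluoromethyl group stays on that oxygen. The ring is open in `[CH2:8]=[CH:9]/[CH:6]=[CH:4]\OC(F)(F)F`: C8 is now a methylene end, and C4 is a doubly bonded carbon bearing its hydrogen and its oxygen group, drawn cis to C9 across C6-C4.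

Both barriers are electronic energies in the gas phase, counted from the reactant at its lowest located minimum, on geometries from B3LYP-D3(BJ)/def2-SVP.

This step's barrier is 18.3 kcal/mol at B3LYP-D3(BJ)/def2-SVP and 24.3 kcal/mol at B3LYP-D3(BJ)/def2-TZVP: it moves by +6.0 kcal/mol.

Its class, 477 steps computed alike, has a median of +5.2 kcal/mol for that change, with eight of ten from +3.7 kcal/mol to +6.3 kcal/mol: this step lies inside that span.

For a next step of this class computed alike: add the class's median to the barrier at B3LYP-D3(BJ)/def2-SVP and allow for 1.5 kcal/mol: so near the sum came to the barrier at B3LYP-D3(BJ)/def2-TZVP in eight of ten or more of these steps.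

For this step the sum is 23.5 kcal/mol and the barrier at B3LYP-D3(BJ)/def2-TZVP 24.3 kcal/mol: 0.8 kcal/mol apart, within the allowance. With the geometries unchanged, a better level, ωB97M-V/def2-TZVP, gives this step a barrier of 32.4 kcal/mol.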